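Which bonds have to be made and broken, and between which labelled atoms, is read from the reaction as drawn: `[H]/N=[C:7](\C)[NH:9][C:3](=O)[CH:2]=C>>[H]/N=[C:7](\C)[CH:2]=C.O=[C:3]=[NH:9]`. Sorted by what happens to the bonds, this step stands with steps that start from one molecule, from two public data sets, recomputed alike, in which likewise a carbon-carbon bond forms, a carbon-carbon bond breaks, a carbon-nitrogen bond breaks and a carbon-nitrogen single bond becomes a double bond. The sorting looks at the changing bonds and at which of them share an atom, at nothing beyond in the molecule; the members hold up to 10 non-hydrogen atoms. C7-C2 is the bond to be made, C3-C2 and N9-C7 are the two bonds to be broken, and N9-C3 rises to a double bond. The reactant is a single open-chain molecule. C7 is an imine carbon: it carries a methyl group, a double bond to a nitrogen that bears one hydrogen, and a single bond to N9. N9 bears one hydrogen and links C7 to C3. C3 is a carbonyl carbon, double-bonded to its oxygen and singly bonded to N9 and C2. C2 is the inner carbon of a vinyl group, with one hydrogen and a double bond to a terminal methylene carbon. At the saddle point, C7, N9, C3 and C2 form a ring of four atoms. Two molecules result. In one product, C7 bears C2 in place of N9, so the imine carbon is joined directly to the vinyl group. The other product is isocyanic acid, in which C3 bears only its oxygen and N9, each through a double bond. The geometries come from B3LYP-D3(BJ)/def2-SVP; the barriers, electronic energies in the gas phase, count from the minimum at the reactant end of the path. This step's barrier reads 89.4 kcal/mol at M06-2X/def2-TZVP and 89.2 kcal/mol at ωB97M-V/def2-TZVP, a move by -0.2 kcal/mol. Among the 162 steps of its class computed alike the median move is -0.3 kcal/mol; between -1.4 kcal/mol and +1.0 kcal/mol lie eight of ten: this step lies inside that span. The class's median move is small, -0.3 kcal/mol, so it is the allowance that counts; for a next step of this class computed alike, add the class's median to its barrier at M06-2X/def2-TZVP and allow 1.3 kcal/mol either way for the barrier at ωB97M-V/def2-TZVP: in the class itself that held for eight of ten or more of the steps. On this step itself the barrier at M06-2X/def2-TZVP lies 0.2 kcal/mol from the one at ωB97M-V/def2-TZVP; the median added brings it to 89.1 kcal/mol, 0.1 kcal/mol away: within the allowance. The 162 steps counted include this step.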